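When people quote "the barrier" of this step, what number do they mean, and where is it counted from?

Start with the drawing: `C[CH:5]=[N+:4]=[N-:9].O=[N+]([O-])c1cccc(C[C:8]#[CH:3])c1>>C[C@@H:5]1[N:4]=[N:9][CH:3]=[C:8]1Cc1cccc([N+](=O)[O-])c1`. C5 carries a methyl group and one hydrogen, and it is joined to N4, which is joined to the end atom N9. C3 carries one hydrogen. C8 carries a methylene group, and that methylene links it to a benzene ring bearing a nitro group. The step drawn here, read from left to right, is a 1,3-dipolar cycloaddition of a diazo compound to an alkyne. The bonds C5-C8 and N9-C3 form, so a ring of five atoms closes. C5-N4 drops to a single bond, and C8-C3 drops to a double bond.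

What would you predict from these structures alone? A forecaster reasoned that the methylene keeps the nitro group from conjugating with the triple bond. It judged the alkyne to be essentially unactivated. It thought the methyl group on C5 would help by slightly raising the highest occupied orbital of the dipole. The forecaster concluded that such an alkyne should need more activation than one carrying an ester. For the energy of the whole step, the forecaster reasoned that two strong sigma bonds should form from a pi bond and the cumulated dipole. It thought the tetrahedral C5 would limit the gain. It still expected an exothermic step.

Now for numbers, and first the convention: energies are given in electronic energy at ωB97M-V/def2-TZVP//B3LYP-D3(BJ)/def2-SVP in the gas phase and a barrier is counted from the separated molecules, unless something else is named. The calculation puts the step at a 13.9 kcal/mol barrier in electronic energy above the separated molecules at ωB97M-V/def2-TZVP//B3LYP-D3(BJ)/def2-SVP in the gas phase. The blind forecast of 17.0 kcal/mol for the barrier in electronic energy above the separated molecules at ωB97M-V/def2-TZVP//B3LYP-D3(BJ)/def2-SVP in the gas phase lies 3.1 kcal/mol over the calculated value.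

That count begins from the separated molecules. The complex of the two partners is a second starting point, and from it the same saddle point carries a 19.0 kcal/mol barrier in electronic energy above the complex of the two partners at ωB97M-V/def2-TZVP//B3LYP-D3(BJ)/def2-SVP in the gas phase. Counted from the complex of the two partners the barrier in electronic energy at B3LYP-D3(BJ)/def2-SVP in the gas phase is 7.4 kcal/mol higher than counted from the separated molecules. The depth of the complex is no sharp number here: in a double-zeta basis close partners borrow each other's basis functions, and that lowers both the complex and the transition state by a few kcal/mol against the separated molecules.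

Now keep the structures fixed and change only the method. Keeping the structures of the saddle point and of the minima on both sides as B3LYP-D3(BJ)/def2-SVP gave them, the barrier in electronic energy above the separated molecules in the gas phase is 10.5 kcal/mol at B3LYP-D3(BJ)/def2-SVP, 12.3 kcal/mol at M06-2X/6-31G(d), 11.7 kcal/mol at PBE0-D3(BJ)/def2-TZVP, 13.2 kcal/mol at ωB97X-D/def2-SVP and 13.9 kcal/mol at ωB97M-V/def2-TZVP. Taken one method at a time, going from B3LYP-D3(BJ)/def2-SVP to M06-2X/6-31G(d)//B3LYP-D3(BJ)/def2-SVP, in electronic energy in the gas phase, raises the barrier, counted from the separated molecules, by 1.8 kcal/mol. In the same way, going from B3LYP-D3(BJ)/def2-SVP to PBE0-D3(BJ)/def2-TZVP//B3LYP-D3(BJ)/def2-SVP, in electronic energy in the gas phase, raises the barrier, counted from the separated molecules, by 1.2 kcal/mol. Going from B3LYP-D3(BJ)/def2-SVP to ωB97X-D/def2-SVP//B3LYP-D3(BJ)/def2-SVP, in electronic energy in the gas phase, raises the barrier, counted from the separated molecules, by 2.7 kcal/mol.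

Where does the step lead? The step shows a reaction energy that comes to -53.8 kcal/mol in electronic energy between the minima at the two ends of the path at ωB97M-V/def2-TZVP//B3LYP-D3(BJ)/def2-SVP in the gas phase. It also shows a reaction energy that comes to -49.2 kcal/mol in electronic energy between the minima at the two ends of the path at B3LYP-D3(BJ)/def2-SVP in the gas phase. The two sides show a reaction energy that comes to -59.0 kcal/mol in electronic energy between the separate, relaxed molecules of the two sides at ωB97M-V/def2-TZVP//B3LYP-D3(BJ)/def2-SVP in the gas phase. The blind forecast of -40.0 kcal/mol for the reaction energy in electronic energy between the separate, relaxed molecules of the two sides at ωB97M-V/def2-TZVP//B3LYP-D3(BJ)/def2-SVP in the gas phase lies 19.0 kcal/mol over the calculated value.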